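`N#CC[N:8]=[N+:3]=[N-:2].COC(=O)C[C:5]#[CH:4]>>COC(=O)C[c:5]1[n:2][n:3][n:8](CC#N)[cH:4]1`

`N#CC[N:8]=[N+:3]=[N-:2].c1cc([C:5]#[CH:4])ccn1>>N#CC[n:8]1[n:3][n:2][c:5](-c2ccncc2)[cH:4]1`

Read from left to right, both reactions drawn here are of one class: each is a 1,3-dipolar cycloaddition of an azide to an alkyne.

The single change between the two structures is the group on C5 of the alkyne. In the (methoxycarbonyl)methyl member, C5 carries a methylene carbon, and that carbon carries a methyl ester. In the 4-pyridyl member, C5 is joined directly to a pyridine ring, at the ring carbon opposite the ring nitrogen. The other partner is one molecule in both reactions: cyanomethyl azide, a chain of three nitrogens in the order N8, N3, N2, with a methylene on N8 that ends in a cyano group. Each alkyne is terminal: a triple bond joins C4 to C5, and C4 bears the hydrogen. In both reactions N8-C4 forms and N2-C5 forms. No bond is drawn as broken: N3-N2 and C4-C5 stay in the product as ring bonds. The changed group therefore sits directly on C5, an atom that gains a new bond. Each product is a triazole, a ring of five atoms running N8, N3, N2, C5, C4. The cyanomethyl group stands on N8, the hydrogen on C4 and the changed group on C5.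

No lower barrier is named where the two lie within 1.0 kcal/mol; no structure is optimised anew for either level: the geometries are those of B3LYP-D3(BJ)/def2-SVP; the zero of both barriers is the separated molecules; the numbers compared are electronic energies in the gas phase.

The (methoxycarbonyl)methyl member comes to a barrier of 18.5 kcal/mol at B3LYP/def2-SVP, the 4-pyridyl member to one of 19.7 kcal/mol; between the two lies a gap of 1.2 kcal/mol, the (methoxycarbonyl)methyl member being the lower.

The (methoxycarbonyl)methyl member's barrier stands at 13.4 kcal/mol and the 4-pyridyl member's at 14.1 kcal/mol at B3LYP-D3(BJ)/def2-SVP, a gap of 0.7 kcal/mol: too close to call.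

Set against B3LYP/def2-SVP, B3LYP-D3(BJ)/def2-SVP moves the (methoxycarbonyl)methyl member's barrier by -5.1 kcal/mol and the 4-pyridyl member's by -5.6 kcal/mol; the 4-pyridyl member's barrier less the (methoxycarbonyl)methyl member's makes a gap of +1.2 kcal/mol before the change and of +0.7 kcal/mol after, a move of 0.5 kcal/mol.

For the 510 pairs counted in this class, which 385 reactions make up, the sizes of the moves have these medians: 6.4 kcal/mol for a barrier, 0.6 kcal/mol for a gap; for eight of ten gaps the move is 1.4 kcal/mol or less; 263 of the pairs have a gap that is called at B3LYP/def2-SVP: at B3LYP-D3(BJ)/def2-SVP the order is kept in 197 of these, turned round in 7 and too close to call in 59; the count takes in this pair too.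

As for a further pair of this class, the gap at B3LYP/def2-SVP stands for the gap at B3LYP-D3(BJ)/def2-SVP, give or take 1.4 kcal/mol in eight cases of ten; a single barrier is another matter: its median move, 6.4 kcal/mol, is at least twice the gap's, 0.6 kcal/mol; these numbers leave aside how near either level comes to the truth.

With 0.5 kcal/mol, the move of this pair's gap lies within the allowance of 1.4 kcal/mol; and the order that is called at B3LYP/def2-SVP cannot be called at B3LYP-D3(BJ)/def2-SVP.

How often such an estimate holds was counted on some computed cases of the class; for further cases it may hold less often.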